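The forecaster saw the structures, the list of bonds that change and what was asked of it; it saw no number of the calculation, neither a distance nor an energy. The step in question is `C[CH:6](O)[CH:9](O)[OH:5]>>O[CH:9]=[O:5].C[CH2:6]O`. In `C[CH:6](O)[CH:9](O)[OH:5]`, C9 bears two hydroxyl groups and is joined to C6, which bears one hydroxyl group and a methyl group. One of the hydroxyl groups on C9 is O5-H5. Read from the drawing, H5 moves from O5 to C6. The O5-H5 bond breaks, the C6-H5 bond forms, the C9-C6 bond breaks, and C9-O5 rises to a double bond. The two fragments are `[O:5]=[CH:9]O` and `C[CH2:6]O`. The reacting atoms C6, C9, O5 and H5 form a ring of four atoms at the transition state.

The forecaster reasoned that this four-membered arrangement would force poor orbital overlap. It pictured H5 passing roughly perpendicular to the breaking carbon-carbon bond, and it thought that a six-center hydrogen shift would need considerably less energy. The barrier should therefore be high and should lie near the energy of simple carbon-carbon homolysis, since the carbon-carbon bond would be largely lost while the new carbon-hydrogen bond would still lack compensating strength. The forecaster judged that the second hydroxyl on C9 and the groups on C6 would only trim that barrier. It assumed that the exchange of bonds would be roughly thermoneutral, and it concluded that the transition state should sit near the middle of the path. The carbon-carbon bond should then be stretched well beyond its normal length and still be present. H5 should stand roughly midway between O5 and C6, with the oxygen-hydrogen bond clearly lengthened.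

The calculation can now be taken item by item, beginning with the motion along the path. It finds a single imaginary frequency of 2031i cm-1, and the path runs in one stage. The stretching in that mode divides among the bonds as follows: C6-H5 makes up 58% of the stretching of the three forming and breaking bonds in the imaginary mode; O5-H5 makes up 42% of the stretching of the three forming and breaking bonds in the imaginary mode; C9-C6 makes up 0% of the stretching of the three forming and breaking bonds in the imaginary mode.

What, then, are the distances? The hydroxyl group on C9 has an O5-H5 distance of 0.97 Å at the reactant end of the path and an O5-H5 distance of 1.29 Å at the transition state. The forecast of 1.30 Å for O5-H5 was 0.01 Å too long, which counts as a hit. The link between the two carbons shows a C9-C6 distance of 1.53 Å at the reactant end of the path and a C9-C6 distance of 2.01 Å at the transition state. For this distance, the forecast of 2.15 Å for C9-C6 was 0.14 Å too long, which counts as a hit. The optimised structures have a C6-H5 distance of 1.44 Å and a C6-H5 distance of 1.11 Å at the product end of the path.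

How far has each bond come? The bond orders are of Wiberg's kind, in the IAO basis and the charges are IAO charges, at B3LYP-D3(BJ)/def2-SVP. The computed structure carries a bond order of 0.24 for C6-H5 at the transition state, a bond order of 0.28 for O5-H5 and a bond order of 0.42 for C9-C6. Beside these stands a bond order of 1.15 for C9-O5. Expressed as progress, C6-H5 stands at 25% of its change in bond order, O5-H5 stands at 66% of its change in bond order, and C9-C6 stands at 56% of its change in bond order. O5-H5 is further along than C6-H5 at the transition state, and at the transition state, C6-H5 is less advanced than C9-C6. On average the three forming and breaking bonds stand at 49% of their change in bond order at the transition state, with a synchronicity of 0.76 at the transition state. The blind forecast that the transition state would be central holds: this is a central transition state.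

How high is the step, and where does it end? What follows is electronic energy at ωB97M-V/def2-TZVP on geometries from B3LYP-D3(BJ)/def2-SVP in the gas phase wherever nothing else is named, with each barrier counted from the minimum at the reactant end of the path. Over the whole step the calculation has a -2.3 kcal/mol reaction energy in electronic energy between the minima at the two ends of the path at ωB97M-V/def2-TZVP//B3LYP-D3(BJ)/def2-SVP in the gas phase. The climb itself comes out as an 85.9 kcal/mol barrier in electronic energy above the minimum at the reactant end of the path at ωB97M-V/def2-TZVP//B3LYP-D3(BJ)/def2-SVP in the gas phase. The blind forecast of 72.0 kcal/mol for the barrier in electronic energy above the minimum at the reactant end of the path at ωB97M-V/def2-TZVP//B3LYP-D3(BJ)/def2-SVP in the gas phase was 13.9 kcal/mol too low.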